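`Oc1ccc(/[CH:6]=[CH:2]/[CH2:5][O:4][CH:7]=[CH2:3])cc1`

Two bonds define this step. C3-C6 forms, and O4-C5 breaks. Around them the drawn structures reshuffle four further bonds: C7-O4 rises to a double bond and C5-C2 rises to a double bond, while C3-C7 drops to a single bond and C2-C6 drops to a single bond. The starting material is `Oc1ccc(/[CH:6]=[CH:2]/[CH2:5][O:4][CH:7]=[CH2:3])cc1`, an ether in which O4 links the methylene carbon C5 to the vinyl carbon C7, and in which C6 carries the hydroxyphenyl ring. The product is `Oc1ccc([C@H:6]([CH2:3][CH:7]=[O:4])[CH:2]=[CH2:5])cc1`, where C6 has become a stereocentre bearing the aryl group, a vinyl group and a chain that ends in an aldehyde. At the saddle point the reacting atoms form a ring of six atoms, and the calculation finds it in a boat shape. The saddle point and the minima on both sides were optimised at B3LYP-D3(BJ)/def2-SVP; every other level discussed below is a single point on those structures.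

What remains open is a matter of numbers. How high is the barrier, and how does its value depend on the level named with it? As a convention for what comes next, energies are given in electronic energy at B3LYP-D3(BJ)/def2-SVP in the gas phase, unless something else is named, and a barrier is counted from the reactant at its lowest located minimum.

The shifts are taken before the barriers. The role of the dispersion correction can be isolated: at B3LYP-D3(BJ)/def2-SVP, in electronic energy, the D3(BJ) dispersion term lowers the barrier, counted from the reactant at its lowest located minimum, by 3.8 kcal/mol. With the basis set changed, going from B3LYP-D3(BJ)/def2-SVP to B3LYP-D3(BJ)/def2-TZVP//B3LYP-D3(BJ)/def2-SVP, in electronic energy in the gas phase, lowers the barrier, counted from the reactant at its lowest located minimum, by 2.5 kcal/mol. For the next level in the series, going from B3LYP-D3(BJ)/def2-SVP to M06-2X/def2-TZVP//B3LYP-D3(BJ)/def2-SVP, in electronic energy in the gas phase, raises the barrier, counted from the reactant at its lowest located minimum, by 8.7 kcal/mol. Finally, going from B3LYP-D3(BJ)/def2-SVP to ωB97X-D/6-311+G(d,p)//B3LYP-D3(BJ)/def2-SVP, in electronic energy in the gas phase, raises the barrier, counted from the reactant at its lowest located minimum, by 4.8 kcal/mol.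

The barriers themselves can now be placed. The level of the optimisation yields a 30.7 kcal/mol barrier in electronic energy above the reactant at its lowest located minimum at B3LYP-D3(BJ)/def2-SVP in the gas phase. With the dispersion term removed, the step has a 34.5 kcal/mol barrier in electronic energy above the reactant at its lowest located minimum at B3LYP/def2-SVP//B3LYP-D3(BJ)/def2-SVP in the gas phase. The single point in the triple-zeta basis returns a 28.2 kcal/mol barrier in electronic energy above the reactant at its lowest located minimum at B3LYP-D3(BJ)/def2-TZVP//B3LYP-D3(BJ)/def2-SVP in the gas phase. The next single point assigns the step a 39.3 kcal/mol barrier in electronic energy above the reactant at its lowest located minimum at M06-2X/def2-TZVP//B3LYP-D3(BJ)/def2-SVP in the gas phase. The remaining one comes out as a 35.5 kcal/mol barrier in electronic energy above the reactant at its lowest located minimum at ωB97X-D/6-311+G(d,p)//B3LYP-D3(BJ)/def2-SVP in the gas phase.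

The reaction energies are a separate question: where does the aldehyde lie relative to the ether? The optimisation level has a reaction energy in electronic energy between the separate, relaxed molecules of the two sides at B3LYP-D3(BJ)/def2-SVP in the gas phase that comes to -10.0 kcal/mol. The dispersion-free single point shows a reaction energy in electronic energy between the separate, relaxed molecules of the two sides at B3LYP/def2-SVP//B3LYP-D3(BJ)/def2-SVP in the gas phase that comes to -6.9 kcal/mol. In the same order of levels as before, there is then a reaction energy in electronic energy between the separate, relaxed molecules of the two sides at B3LYP-D3(BJ)/def2-TZVP//B3LYP-D3(BJ)/def2-SVP in the gas phase that comes to -10.7 kcal/mol. After it stands a reaction energy in electronic energy between the separate, relaxed molecules of the two sides at M06-2X/def2-TZVP//B3LYP-D3(BJ)/def2-SVP in the gas phase that comes to -9.6 kcal/mol. The series closes with a reaction energy in electronic energy between the separate, relaxed molecules of the two sides at ωB97X-D/6-311+G(d,p)//B3LYP-D3(BJ)/def2-SVP in the gas phase that comes to -14.7 kcal/mol.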